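Notes to self on a ring opening. The starting molecule is a five-membered ring with two nitrogens and three carbons, carrying two methyl groups: one on a ring carbon, one on a ring nitrogen. The product is an open chain. The whole step with its labels: `C[c:9]1[n:2][cH:6][n:3](C)[cH:4]1>>C[C:9](=[N+:2]=[CH-:6])/[CH:4]=[N:3]/C`.

Reading the ring as drawn: C9 is the ring carbon with the methyl group, N2 is the nitrogen with nothing attached outside the ring, C6 is the ring carbon with one hydrogen that sits between the two nitrogens, N3 is the nitrogen with the methyl group, and C4 is the other ring carbon with one hydrogen, joined to N3 and to C9. In the product, N3-C6 breaks, and that is the only bond of the drawing that disappears. No new bond appears. What remains is a chain running C6, N2, C9, C4, N3. At one end C6 is drawn with a formal negative charge and N2 next to it with a formal positive charge, N2 holding a double bond on each side. At the other end, N3-C4 rises to a double bond, and C9-C4 drops to a single bond.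

The drawing puts formal charges on C6 and N2 only. What do the computed charges on the five labelled atoms look like at the two ends of the path and at the transition state?

Atom by atom, the IAO charge, at B3LYP-D3(BJ)/def2-SVP, in e at the reactant end of the path, then at the transition state, then at the product end: C6 0.03, -0.11, -0.16; N2 -0.34, -0.05, 0.02; C9 0.08, 0.02, 0.02; C4 -0.16, 0.00, 0.01; N3 -0.08, -0.27, -0.28.

Which atom turns negative the furthest on the way up? N3 is the methyl-bearing nitrogen, joined in the ring to C6 and to C4, and among the labelled atoms N3 has become more negative by 0.19 e on the way to the transition state, more than any other. And in the positive direction? N2 is the bare ring nitrogen, flanked by C6 and C9, the one drawn with the formal plus in the chain, and among the labelled atoms N2 has become more positive by 0.29 e on the way to the transition state, more than any other. How is the change spread along the path? Here most of the shift in charge on the labelled atoms is done by the transition state.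

Next question: how far have the four changing bonds come at the transition state? These are the breaking bond at N3, the bond of C6 to its remaining nitrogen, and the two bonds at C4.

Reactant end of the path, transition state, product end: in that order, the Wiberg orders (IAO basis, at B3LYP-D3(BJ)/def2-SVP) of the bonds that change: N3-C6 1.24, 0.21, 0.08; C6-N2 1.56, 2.02, 2.16; C9-C4 1.55, 1.13, 1.09; N3-C4 1.19, 1.78, 1.83.

Finally, how high is the climb for opening this ring? The calculation gives a barrier of 71.8 kcal/mol in electronic energy above the minimum at the reactant end of the path at ωB97M-V/def2-TZVP//B3LYP-D3(BJ)/def2-SVP in the gas phase.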